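How high is the barrier of the double hydrogen transfer from `[H]/N=[CH:9]/[NH2:5]` to `[H]/[N:2]=[C:7](/C)O`, and how far does that number differ from one level of theory to the next?

At the saddle point the reacting atoms form a ring of six atoms; going round it, they are C7, H9, C9, N5, H5 and N2. The structures show where these atoms start. In `[H]/[N:2]=[C:7](/C)O`, C7 carries the methyl group and the hydroxyl group and is doubly bonded to N2. In `[H]/N=[CH:9]/[NH2:5]`, C9 bears H9 and is singly bonded to N5, which bears H5. H9 passes from C9 to C7, and H5 passes from N5 to N2. Two bonds form, C7-H9 and N2-H5, and two break, C9-H9 and N5-H5. N5-C9 rises to a double bond, and C7-N2 drops to a single bond. The products are `CC(N)O` and `N=C=N`.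

The saddle point and the minima on both sides were optimised at B3LYP-D3(BJ)/def2-SVP, and every other level in this answer is a single point on those structures. What barrier does each level give for this saddle point? What reaction energy goes with it? How large is each shift against the level of the optimisation?

What follows is electronic energy at B3LYP-D3(BJ)/def2-SVP in the gas phase wherever nothing else is named, with each barrier counted from the separated molecules. For the saddle point, the calculation gives a barrier in electronic energy above the separated molecules at B3LYP-D3(BJ)/def2-SVP in the gas phase that comes to 40.2 kcal/mol. Across the step lies a reaction energy in electronic energy between the separate, relaxed molecules of the two sides at B3LYP-D3(BJ)/def2-SVP in the gas phase that comes to 10.3 kcal/mol.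

The first single point keeps the basis set of the optimisation and leaves out the dispersion term. What does that give? The computed result is a barrier in electronic energy above the separated molecules at B3LYP/def2-SVP//B3LYP-D3(BJ)/def2-SVP in the gas phase that comes to 45.3 kcal/mol. Across the step there now lies a reaction energy in electronic energy between the separate, relaxed molecules of the two sides at B3LYP/def2-SVP//B3LYP-D3(BJ)/def2-SVP in the gas phase that comes to 10.5 kcal/mol. At B3LYP-D3(BJ)/def2-SVP, in electronic energy, the D3(BJ) dispersion term lowers the barrier, counted from the separated molecules, by 5.0 kcal/mol.

Two further levels replace both the density functional and the basis set of the optimisation, and these two share one basis set. What does the first of them make of the same saddle point? On those geometries the calculation yields a barrier in electronic energy above the separated molecules at M06-2X/def2-TZVP//B3LYP-D3(BJ)/def2-SVP in the gas phase that comes to 50.1 kcal/mol. For the two sides of the step, it yields a reaction energy in electronic energy between the separate, relaxed molecules of the two sides at M06-2X/def2-TZVP//B3LYP-D3(BJ)/def2-SVP in the gas phase that comes to 8.7 kcal/mol. In electronic energy in the gas phase, the change from B3LYP-D3(BJ)/def2-SVP to M06-2X/def2-TZVP//B3LYP-D3(BJ)/def2-SVP raises the barrier, counted from the separated molecules, by 9.9 kcal/mol.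

What does the remaining level give? On the same geometries the calculation yields a barrier in electronic energy above the separated molecules at ωB97M-V/def2-TZVP//B3LYP-D3(BJ)/def2-SVP in the gas phase that comes to 51.3 kcal/mol. Across the step the calculation has a reaction energy in electronic energy between the separate, relaxed molecules of the two sides at ωB97M-V/def2-TZVP//B3LYP-D3(BJ)/def2-SVP in the gas phase that comes to 10.0 kcal/mol. In electronic energy in the gas phase, the change from B3LYP-D3(BJ)/def2-SVP to ωB97M-V/def2-TZVP//B3LYP-D3(BJ)/def2-SVP raises the barrier, counted from the separated molecules, by 11.1 kcal/mol.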